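`COC(=O)[C@:8]12[C@@H](c3nccs3)C[C@H:6]([CH:9]=[CH:1]1)[O:4][C:7]2=O`

The bonds C8-C7 and C6-O4 have to break in the step `COC(=O)[C@:8]12[C@@H](c3nccs3)C[C@H:6]([CH:9]=[CH:1]1)[O:4][C:7]2=O>>COC(=O)[C:8]1=[CH:1][CH:9]=[CH:6]C[C@@H]1c1nccs1.O=[C:7]=[O:4]`. C7 carries O4 and a carbonyl oxygen, and it leaves with both as carbon dioxide. O4-C7 rises to a double bond in that molecule. In the remaining ring, C8-C1 and C9-C6 each rise to a double bond, while C1-C9 drops to a single bond. As drawn, from left to right, this step is a retro-Diels-Alder loss of carbon dioxide from the bicyclic adduct of a 2-pyrone and an alkene.

How high is the barrier of this step, and does one number describe it? What becomes of that number when the kind of energy, the level of theory or the medium changes?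

Energies are given in electronic energy at ωB97M-V/def2-TZVP//B3LYP-D3(BJ)/def2-SVP in the gas phase, unless something else is named, and a barrier is counted from the reactant at its lowest located minimum. The calculation places the step at a barrier in electronic energy above the reactant at its lowest located minimum at ωB97M-V/def2-TZVP//B3LYP-D3(BJ)/def2-SVP in the gas phase that comes to 36.5 kcal/mol. Zero-point energy is the next kind, and with it the step has a barrier in electronic energy with zero-point energy above the reactant at its lowest located minimum at ωB97M-V/def2-TZVP//B3LYP-D3(BJ)/def2-SVP in the gas phase that comes to 34.0 kcal/mol. Enthalpy comes next, with a barrier in enthalpy above the reactant at its lowest located minimum at ωB97M-V/def2-TZVP//B3LYP-D3(BJ)/def2-SVP in the gas phase that comes to 34.4 kcal/mol. The free energy of activation is the difference in Gibbs energy between the saddle point and the reactant at a given temperature and standard state. The harmonic treatment gives a barrier in free energy (harmonic, 1 atm) above the reactant at its lowest located minimum at ωB97M-V/def2-TZVP//B3LYP-D3(BJ)/def2-SVP in the gas phase that comes to 33.7 kcal/mol. Moving the standard state gives a barrier in free energy (harmonic, 1 M) above the reactant at its lowest located minimum at ωB97M-V/def2-TZVP//B3LYP-D3(BJ)/def2-SVP in the gas phase that comes to 33.7 kcal/mol. The low modes enter next, with a barrier in free energy (low modes after Grimme, 1 atm) above the reactant at its lowest located minimum at ωB97M-V/def2-TZVP//B3LYP-D3(BJ)/def2-SVP in the gas phase that comes to 33.7 kcal/mol, and that treatment at the other standard state gives a barrier in free energy (low modes after Grimme, 1 M) above the reactant at its lowest located minimum at ωB97M-V/def2-TZVP//B3LYP-D3(BJ)/def2-SVP in the gas phase that comes to 33.7 kcal/mol. For the geometries' own level, going from electronic energy to electronic energy with zero-point energy at B3LYP-D3(BJ)/def2-SVP in the gas phase lowers the barrier, counted from the reactant at its lowest located minimum, by 2.5 kcal/mol, and going from electronic energy to enthalpy at B3LYP-D3(BJ)/def2-SVP in the gas phase lowers the barrier, counted from the reactant at its lowest located minimum, by 2.1 kcal/mol. On the same footing, going from electronic energy to free energy (harmonic, 1 M) at B3LYP-D3(BJ)/def2-SVP in the gas phase lowers the barrier, counted from the reactant at its lowest located minimum, by 2.8 kcal/mol.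

What do other levels make of the same geometries? The barrier in electronic energy above the reactant at its lowest located minimum in the gas phase, always with the saddle point and the minima on both sides as optimised at B3LYP-D3(BJ)/def2-SVP, comes to 30.1 kcal/mol at B3LYP-D3(BJ)/def2-SVP, 29.6 kcal/mol at B3LYP-D3(BJ)/6-31G(d), 38.2 kcal/mol at M06-2X/6-31G(d), 33.9 kcal/mol at PBE0-D3(BJ)/def2-TZVP and 36.5 kcal/mol at ωB97M-V/def2-TZVP. Each can be set against the level of the geometries. For the first comparison, in electronic energy in the gas phase, the change from B3LYP-D3(BJ)/def2-SVP to B3LYP-D3(BJ)/6-31G(d)//B3LYP-D3(BJ)/def2-SVP moves the barrier, counted from the reactant at its lowest located minimum, by 0.5 kcal/mol, which counts as about the same. The second and third read as follows in the molecule's case: in electronic energy in the gas phase, the change from B3LYP-D3(BJ)/def2-SVP to M06-2X/6-31G(d)//B3LYP-D3(BJ)/def2-SVP raises the barrier, counted from the reactant at its lowest located minimum, by 8.1 kcal/mol, and in electronic energy in the gas phase, the change from B3LYP-D3(BJ)/def2-SVP to PBE0-D3(BJ)/def2-TZVP//B3LYP-D3(BJ)/def2-SVP raises the barrier, counted from the reactant at its lowest located minimum, by 3.8 kcal/mol.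

What does a surrounding continuum do to the saddle point? With acetonitrile as the medium, going from the gas phase to a conductor-like polarizable continuum model of acetonitrile at B3LYP-D3(BJ)/def2-SVP, in electronic energy, lowers the barrier, counted from the reactant at its lowest located minimum, by 1.4 kcal/mol, and going from the gas phase to the SMD (solvation model based on density) continuum model of acetonitrile at B3LYP-D3(BJ)/def2-SVP, in electronic energy, lowers the barrier, counted from the reactant at its lowest located minimum, by 1.1 kcal/mol. With toluene as the medium, going from the gas phase to a conductor-like polarizable continuum model of toluene at B3LYP-D3(BJ)/def2-SVP, in electronic energy, moves the barrier, counted from the reactant at its lowest located minimum, by 0.6 kcal/mol, which counts as about the same, and going from the gas phase to the SMD (solvation model based on density) continuum model of toluene at B3LYP-D3(BJ)/def2-SVP, in electronic energy, moves the barrier, counted from the reactant at its lowest located minimum, by 0.4 kcal/mol, which counts as about the same.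

Where does the step lead? The step has a reaction energy in electronic energy between the minima at the two ends of the path at B3LYP-D3(BJ)/def2-SVP in the gas phase that comes to -18.0 kcal/mol. The path closes with a reaction energy in electronic energy between the minima at the two ends of the path at ωB97M-V/def2-TZVP//B3LYP-D3(BJ)/def2-SVP in the gas phase that comes to -13.4 kcal/mol.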